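Question: for `[H]/N=N/[C:6]([O:5][CH:3]=C)=[CH2:8]>>[H]/N=N/[C:6](=[O:5])[CH2:8][CH:3]=C`, what would one forecast from the structures alone for the transition state and the barrier, what does the calculation give, and what became of each guess?

The forecaster's first thought was that the carbon leaving the ether oxygen would be the very carbon that bonds to the methylene end. The forecaster pictured a shift of the vinyl group from oxygen to carbon inside a ring of four atoms. The forecaster argued that a four-centre shift of this kind should be orbitally disfavoured, so that the migrating group would have to twist or would be gripped only weakly between its two partners. From this the forecaster concluded that the barrier should be high. The forecaster thought that the diazenyl group next to the reacting ring could spread out the character building up on its carbon, and it expected this to trim the barrier without changing its nature. The forecaster judged that the product should lie below the reactant, which would push the transition state toward the reactant side. Against that, the forecaster reasoned that the small ring would force both partial bonds to be long and alike in length, so it guessed a central transition state.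

Now the structures themselves. In the reactant `[H]/N=N/[C:6]([O:5][CH:3]=C)=[CH2:8]` the vinyl carbon C3 is bonded to O5, O5 to C6, and C6 carries a double bond to the methylene carbon C8 as well as the diazenyl group. In the product `[H]/N=N/[C:6](=[O:5])[CH2:8][CH:3]=C` C3 is bonded to C8. So C3-C8 forms and C3-O5 breaks. C6-O5 rises to a double bond, and C6-C8 drops to a single bond. The four reacting atoms C3, O5, C6 and C8 make up the ring at the saddle point.

For the geometry of that ring the calculation gives 2.00 Å for C3-C8 and 1.70 Å for C3-O5 at the transition state. A word on the quantities that come next: the charges are IAO charges and the bond orders are of Wiberg's kind, in the IAO basis, at B3LYP-D3(BJ)/def2-SVP on the data set's geometries. On how far each of the two bonds to C3 has changed: C3-C8 has made 49% of its change in bond order at the transition state, and C3-O5 has made 43% of its change in bond order. The other two bonds of the ring show a C6-O5 bond order of 1.34 and a C6-C8 bond order of 1.18. The charges the calculation gives are 0.06 e on C3, -0.34 e on O5 and -0.42 e on C8.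

The remaining question is how high the saddle point stands. As to the convention, barriers are counted from the reactant as the data set optimised it on its own; unless something else is named they are given in electronic energy, in the gas phase, at B3LYP-D3/TZVP. The RGD1 data set reports no path followed from this saddle point at a DFT level; it assigned the saddle point to this reaction with a trained classifier; the energies, at B3LYP-D3/TZVP, are the set's own, and the bond orders and charges are ours, at B3LYP-D3(BJ)/def2-SVP on the set's geometries. For the forward direction the calculation gives a 67.7 kcal/mol barrier in electronic energy at B3LYP-D3/TZVP in the gas phase (above the reactant as the data set optimised it on its own). Between the two sides it gives a reaction energy of -17.7 kcal/mol in electronic energy at B3LYP-D3/TZVP in the gas phase (between the molecules of the two sides, each as the data set optimised it on its own). For the way back it gives a reverse barrier of 85.4 kcal/mol in electronic energy at B3LYP-D3/TZVP in the gas phase (above the product as the data set optimised it on its own).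

The verdicts follow, item by item. On the position of the transition state: the blind forecast that the transition state would be central holds: this is a central transition state. On the forming bond: the blind forecast of 2.15 Å for C3-C8 at the transition state is 0.15 Å longer than the calculated value and counts as a hit. On the breaking bond: the forecast of 1.95 Å for C3-O5 is 0.25 Å longer than the calculated value. On the barrier: the blind forecast of 48.0 kcal/mol for the barrier in electronic energy at B3LYP-D3/TZVP in the gas phase (above the reactant as the data set optimised it on its own) lies 19.7 kcal/mol under the calculated value.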